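Look at what sits on and next to the reacting atoms in this reaction: `FC(F)(F)O[C:8]1=[C:5](Cl)[C@H:2]2CC[C@@H:9]1[C:1]2=[O:7]>>[O+:7]#[C-:1].FC(F)(F)O[C:8]1=[CH:9]CC[CH:2]=[C:5]1Cl`. As drawn, from left to right, this step is a cheletropic loss of carbon monoxide from a cyclic ketone to a diene.

You have a bicyclic ketone in front of you, and the carbonyl carbon C1 forms its one-atom bridge. What is C1 joined to? Three atoms: O7 by a double bond, and the two bridgehead carbons C2 and C9. Each bridgehead bears one hydrogen, and each has a methylene group as a neighbour; those two methylene groups are bonded to each other and make up a two-carbon bridge. The third bridge is the double bond C5-C8, and this is where the substituents stand. C5 is bonded to C2 and bears a chlorine atom. C8 is bonded to C9 and bears a trifluoromethoxy group through its oxygen. Count the ring that runs through C2, C5, C8, C9 and the two methylene carbons: it has six members, and C1 spans it from C2 to C9.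

What has to change? Two bonds break, C2-C1 and C9-C1, and the bridge departs as carbon monoxide, with O7 still on C1. There C1-O7 is drawn as a triple bond, with a formal positive charge on O7 and a formal negative charge on C1. The six-membered ring stays, now as a diene: C2-C5 rises to a double bond, C8-C9 rises to a double bond, and C5-C8 drops to a single bond. C2 and C9 each bear one hydrogen and have lost their link to C1, while C5 bears the chlorine atom and C8 the trifluoromethoxy group.

Barriers from the reactant at its lowest located minimum, in electronic energy, in the gas phase, on geometries optimised at B3LYP-D3(BJ)/def2-SVP. The barrier of this step: 33.7 kcal/mol at B3LYP/def2-SVP; 33.5 kcal/mol at B3LYP-D3(BJ)/def2-SVP; the move, -0.2 kcal/mol. Over 378 steps of the class, computed alike, that change has a median of -1.1 kcal/mol; its middle eight tenths run from -1.8 kcal/mol to -0.6 kcal/mol: this step lies over the upper end of that span. What to allow for on a next step of this class computed alike: 0.7 kcal/mol around the barrier at B3LYP/def2-SVP with the class's median added, as in eight of ten or more of these steps. For this step the sum is 32.6 kcal/mol and the barrier at B3LYP-D3(BJ)/def2-SVP 33.5 kcal/mol: 0.9 kcal/mol apart, outside the allowance.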